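`CCC[CH2:4][CH2:5][S@:8](C)=[O:1]`

A methylsulfinyl group sits on C5, the end methylene of a straight chain of five carbons, and the neighbouring methylene C4 carries a propyl group, as the reaction shows: `CCC[CH2:4][CH2:5][S@:8](C)=[O:1]>>CCC[CH:4]=[CH2:5].C[S:8][OH:1]`. The step drawn here, read from left to right, is a sulfoxide syn elimination. The reactant `CCC[CH2:4][CH2:5][S@:8](C)=[O:1]` is pentyl methyl sulfoxide, an open chain with no ring and no formal charge. Its sulfur, S8, is drawn with a defined configuration and is bonded to three partners: the methyl group, the methylene C5, and O1, which is joined to it by a double bond. C5 bears two hydrogens besides its bonds to C4 and S8. C4 also bears two hydrogens, and one of these, H4, is the hydrogen that moves. It stands on the carbon next to the one that holds sulfur, and its destination is O1. Five bonds change between the named atoms. The H4-C4 bond breaks and the H4-O1 bond forms, which carries H4 from carbon to oxygen. The C5-S8 bond breaks, which parts the sulfur fragment from the chain of five carbons. The C4-C5 bond rises to a double bond, and the S8-O1 bond drops to a single bond. The bonds of the propyl group and of the methyl group on S8 stay as drawn, and one molecule gives two. The products are `[CH2:5]=[CH:4]CCC`, a terminal alkene with a methylene end at C5 and with the propyl group on C4, and `C[S:8][OH:1]`, methanesulfenic acid, in which S8 bears the methyl group and O1, and O1 bears the former H4.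

Counted from the reactant at its lowest located minimum: electronic energies, gas phase, geometries from B3LYP-D3(BJ)/def2-SVP throughout. From B3LYP-D3(BJ)/def2-SVP to B3LYP-D3(BJ)/def2-TZVP this step's barrier goes from 25.3 kcal/mol to 31.0 kcal/mol: by +5.7 kcal/mol. The class's own record, 48 steps computed alike: a median move of +6.5 kcal/mol, eight of ten from +5.8 kcal/mol to +7.3 kcal/mol: this step lies under the lower end of that span. The barrier at B3LYP-D3(BJ)/def2-SVP with the class's median added came within 0.8 kcal/mol of the barrier at B3LYP-D3(BJ)/def2-TZVP in eight of ten or more of these steps: allow for as much on a next step of the class. This step's own sum, 31.8 kcal/mol, misses its barrier at B3LYP-D3(BJ)/def2-TZVP by 0.8 kcal/mol: within the allowance; that allowance is the span's longer side: a step can lie beyond the nearer end of the span and within the allowance; without the median added the miss is 5.7 kcal/mol; this step is itself among the 48 steps counted.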